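The trifluoromethoxy member: `O=[C:3]1[CH2:7]/[C:1](=C/OC(F)(F)F)[O:6]1>>O=[C:3]=[O:6].FC(F)(F)OC=[C:1]=[CH2:7]`

The benzyl member: `O=[C:3]1[CH2:7]/[C:1](=C/Cc2ccccc2)[O:6]1>>O=[C:3]=[O:6].C(Cc1ccccc1)=[C:1]=[CH2:7]`

Taken from left to right as drawn, each of the two reactions is a loss of carbon dioxide from a 4-alkylidene beta-lactone to an allene.

The single change between the two structures is one group: the trifluoromethoxy member has a trifluoromethoxy group where the benzyl member has a benzyl group. On the left-hand side of each reaction stands one molecule, with a four-membered ring of C1, O6, C3 and C7. C3 is the carbonyl carbon of the lactone, bonded to O6 and to the methylene carbon C7, and C1 carries an exocyclic double bond to the carbon that holds the changed group. On the right-hand side stand two molecules, carbon dioxide and an allene. Carbon dioxide holds C3 and O6; the allene holds C1 and C7. In both reactions C7-C3 breaks and O6-C1 breaks, which opens the ring. C7-C1 rises to a double bond, and C3-O6 rises to a double bond. The changed group sits on neither C1 nor C7. On the left-hand side it is attached to the alkene carbon next to C1, outside the ring; on the right-hand side that carbon is the allene end next to C1, and C7 is the methylene end. The trifluoromethoxy group is joined to that carbon through its oxygen, the benzyl group through its methylene carbon.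

Either member's reaction energy is a difference between the separate, relaxed molecules of the two sides: right-hand side less left-hand side; the four numbers rest on the structures optimised at B3LYP-D3(BJ)/def2-SVP; lower means more negative or less positive, and a lower member is named only where the two differ by more than 1.0 kcal/mol; gas phase and electronic energy are common to the four reaction energies. The trifluoromethoxy member has a reaction energy of -0.3 kcal/mol at B3LYP-D3(BJ)/def2-SVP, the benzyl member one of 1.6 kcal/mol; the trifluoromethoxy member's reaction energy is the lower of the two, by 1.9 kcal/mol. The reaction energies at ωB97M-V/def2-TZVP are 0.4 kcal/mol (the trifluoromethoxy member) and 1.9 kcal/mol (the benzyl member); the two differ by 1.5 kcal/mol, with the trifluoromethoxy member the lower. The difference, the benzyl member's reaction energy less the trifluoromethoxy member's, is what a formal exchange would cost or give: the benzyl member's reaction forwards together with the trifluoromethoxy member's backwards. Between B3LYP-D3(BJ)/def2-SVP and ωB97M-V/def2-TZVP the shifts in reaction energy are +0.7 kcal/mol for the trifluoromethoxy member, +0.3 kcal/mol for the benzyl member; with its sign, the difference is +1.9 kcal/mol before and +1.5 kcal/mol after the change, 0.4 kcal/mol apart. For 59 counted pairs from 50 reactions of the class, this change of level shifts a reaction energy by 0.3 kcal/mol and the difference within a pair by 0.4 kcal/mol, median sizes; in eight pairs out of ten the difference changes by at most 1.0 kcal/mol; of 34 pairs with a lower member at B3LYP-D3(BJ)/def2-SVP, that member is still the lower at ωB97M-V/def2-TZVP in 30, the other one in none, and the call is too close in 4; this pair is one of the pairs counted for the class. Given a further pair from this class, the difference at B3LYP-D3(BJ)/def2-SVP serves as the estimate at ωB97M-V/def2-TZVP, to within 1.0 kcal/mol eight times out of ten; the lower member stays the lower in 30 of 34 pairs that can be ranked; single reaction energies are shifted no more than differences in this class: 0.3 kcal/mol against 0.4 kcal/mol in the median; the 1.0 kcal/mol reflects how the differences scatter, not how accurate either level is. This pair: a change of 0.4 kcal/mol in the difference, within the 1.0 kcal/mol that covers eight pairs in ten; the trifluoromethoxy member stays the lower member, at B3LYP-D3(BJ)/def2-SVP and at ωB97M-V/def2-TZVP.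

How often such an estimate holds was counted on some computed cases of the class; for further cases it may hold less often.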